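`C[CH2:6][O:9][NH:1]C(N)N`

Both reactions share one skeleton and one event. In each reactant an ethyl group is bound through its methylene carbon C6 to the oxygen O9, and O9 is bound to the nitrogen N1, which bears one hydrogen. In each product the ethyl group stands on N1, which carries a formal positive charge, and O9 is bound to N1 alone and carries a formal negative charge. Two bonds change: C6-N1 forms and C6-O9 breaks, while the bond between N1 and O9 is drawn on both sides. At the saddle point the three reacting atoms C6, N1 and O9 make up a ring of three atoms.

The diaminomethyl member is `C[CH2:6][O:9][NH:1]C(N)N>>C[CH2:6][N@H+:1](C(N)N)[O-:9]`, and the aminomethyl member is `C[CH2:6][O:9][NH:1]CN>>C[CH2:6][N@H+:1](CN)[O-:9]`. The one change is the group on N1: a carbon with two amino groups in `C[CH2:6][O:9][NH:1]C(N)N`, a carbon with one amino group in `C[CH2:6][O:9][NH:1]CN`. That carbon is bound directly to N1, an atom that receives a new bond, and the amino group that is exchanged for hydrogen sits one atom beyond it. What does this exchange do to the height of the barrier? How far has each changing bond come at the saddle point of each member? Where does each step come out in energy?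

On conventions, energies are given in electronic energy at B3LYP-D3/TZVP in the gas phase, unless something else is named, and a barrier is counted from the reactant as the data set optimised it on its own. The energies are the RGD1 data set's own, at B3LYP-D3/TZVP; the set assigned each saddle point to its reaction with a trained classifier and reports no path followed from any of them at a DFT level; bond orders and charges are ours, at B3LYP-D3(BJ)/def2-SVP on the data set's geometries. For the barrier the calculation gives a direct statement: going from the diaminomethyl member to the aminomethyl member raises the barrier in electronic energy at B3LYP-D3/TZVP in the gas phase (above the reactant as the data set optimised it on its own) by 2.3 kcal/mol, from 69.7 kcal/mol to 72.0 kcal/mol.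

The varied group stands on N1. The bond to ask about next is C6-N1, and then C6-O9. For what comes now, bond orders are Wiberg bond orders in the IAO basis, at B3LYP-D3(BJ)/def2-SVP on the data set's geometries. Set side by side, the two members are about the same in the mean share of their change in bond order that the two forming and breaking bonds have made, the share of its change in bond order that C6-N1 has made, the share of its change in bond order that C6-O9 has made and the synchronicity, all at the transition state. As to the position of the saddle point between the two sides, the transition state is central in both members. What remains is the product side, where the calculation finds that the reaction energy in electronic energy at B3LYP-D3/TZVP in the gas phase (between the molecules of the two sides, each as the data set optimised it on its own) for the diaminomethyl member, 8.2 kcal/mol, is lower than that for the aminomethyl member, 10.1 kcal/mol.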